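The forecaster thought first of a four-centre swap of sigma bonds between two closed-shell molecules, and it expected the cost of that to be severe.

The structures, for my own reference: the reactants are `C=[CH:6][O:3]CN` and `N=[CH2:8]`, the products `NC[OH:3]` and `[H]/N=[CH:8]\[CH:6]=C`. Reading the drawings side by side, C8-C6 forms and O3-H8 forms, while H8-C8 breaks and O3-C6 breaks. The reacting atoms C8, H8, O3 and C6 make a ring of four atoms at the transition state.

Now the reasoning behind the barrier. The forecaster reasoned that a strong bond from hydrogen to an unsaturated carbon and a strong vinylic carbon-oxygen bond would both have to be weakened before the new bonds pay anything back. It reasoned that no catalyst and no polar surroundings would be there to steady any build-up of charge. The forecaster thought that the overall energy change would give scant help. Some relief was expected from the double bond next to C6, which could let C8 attack with something of an addition-elimination character. The forecaster thought the imine nitrogen might also steady C8 as H8 leaves. Even with that relief, the barrier was expected to stay very high.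

On geometry, the forecaster reasoned that the oxygen should be considerably detached from C6, since it would have to reach across to H8. The new carbon-carbon bond was expected to be partly formed, and the forecaster thought the tight ring would constrain its length. With both heavy-atom bonds pictured as roughly equally advanced, the forecaster judged that the transition state would be central.

Bond orders (Wiberg, IAO basis) and IAO charges are ours, at B3LYP-D3(BJ)/def2-SVP on the geometries of the RGD1 data set. The saddle point and the energies are that set's own: electronic energies at B3LYP-D3/TZVP in the gas phase, each side as the set optimised it, each molecule on its own. The set assigned the saddle point to this reaction with a trained classifier, and it reports no path followed from it at a DFT level.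

Geometry comes first in these notes. For the new carbon-carbon contact the optimised saddle point has C8-C6 at 1.87 Å at the transition state. The forecast of 1.90 Å for C8-C6 came out 0.03 Å too long, which counts as a hit. The carbon-oxygen bond that breaks comes next, and the same structure shows O3-C6 at 1.53 Å. On that length: the forecast of 1.95 Å for O3-C6 came out 0.42 Å too long. The two bonds to the hydrogen complete the ring, with O3-H8 at 1.12 Å and H8-C8 at 1.58 Å.

The bond orders say how much of each bond is there. Among the two forming bonds, the bond order of C8-C6 at the transition state, 0.54, and that of O3-H8, 0.52, are about the same. Among the two breaking bonds, the bond order of H8-C8 at the transition state, 0.27, is smaller than that of O3-C6, 0.77.

Turned into shares of the change between reactants and products: C8-C6 has made 50% of its change in bond order at the transition state, and O3-C6 has made 27% of its change in bond order. The two heavy-atom bonds are thus less evenly advanced than the forecaster pictured, with C8-C6 ahead. For the hydrogen's two bonds, O3-H8 has made 60% of its change in bond order, and H8-C8 has made 72% of its change in bond order. Worth noting for later is that at the transition state, H8-C8 is further along than O3-C6. The spread among the four is summarised by a synchronicity of 0.83 at the transition state. On average the four forming and breaking bonds stand at 52% of their change in bond order at the transition state. As to where the saddle point stands between the two sides, the blind forecast that the transition state would be central holds: the transition state is central.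

Energies to finish. Between the two sides the data set has a -14.0 kcal/mol reaction energy. For the way back there is a 93.8 kcal/mol reverse barrier above the separate products. In the forward direction the calculation finds a barrier of 79.8 kcal/mol above the separate reactants. Against that number, the blind forecast of 88.0 kcal/mol for the barrier came out 8.2 kcal/mol too high.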